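`CC(C)(C)[C:4]#[N+:5][N-:7]C.[CH:3]#[CH:9]`

Which bonds have to be made between C4, C3, N7 and C9, and which of the bonds already there have to change? Read them off the reaction as drawn: `CC(C)(C)[C:4]#[N+:5][N-:7]C.[CH:3]#[CH:9]>>CC(C)(C)[c:4]1[n:5][n:7](C)[cH:9][cH:3]1`. As drawn, from left to right, this step is a 1,3-dipolar cycloaddition of a nitrile imine to an alkyne.

You have two molecules on the left, so take them one at a time. In the nitrile imine, C4 carries a tert-butyl group and is joined by a triple bond to N5. N5 bears the formal plus charge and has one further neighbour, N7. N7 bears the formal minus charge and carries a methyl group. What does that give you? A chain of three atoms, C4, N5 and N7, with a substituent at each end and none in the middle.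

Now the second molecule. It is acetylene: C3 joined to C9 by a triple bond, each of these carbons carrying one hydrogen and nothing else.

Which end bonds to which? As drawn, C4-C3 forms and N7-C9 forms. Those are the two new bonds, and each joins one end of the chain to one carbon of the alkyne. Does anything break? No bond breaks as drawn; the old bonds change in order. C4-N5, a triple bond on the left, is a ring bond on the right, and C3-C9, a triple bond on the left, is a ring bond on the right as well.

What is new in the product? A five-membered ring of two adjacent nitrogens and three carbons, with no formal charge drawn on any atom. In that ring C4 bears the tert-butyl group, N7 bears the methyl group, C3 and C9 bear one hydrogen each, and N5 bears no substituent.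

B3LYP-D3(BJ)/def2-SVP for energies, geometries and harmonic frequencies alike, ideal gases at 298.15 K and 1 atm each; in this class two molecules meet at the saddle point, and barriers count from the separated molecules. A Gibbs free energy of activation adds to the electronic barrier the changes in zero-point energy, thermal enthalpy and, times minus the temperature, entropy. A correction of +11.2 kcal/mol leads from 3.0 kcal/mol in electronic energy to 14.2 kcal/mol in free energy. Two molecules become one unit at the saddle point, so free motion turns into vibration: the entropy term alone comes to +11.1 kcal/mol. 108 reactions counted for the class: a median correction of +12.3 kcal/mol, four in five between +11.3 kcal/mol and +13.9 kcal/mol; here it lies under that range. Adding 12.3 kcal/mol to the electronic barrier of each of these reactions gave the one in free energy to within 1.6 kcal/mol in at least four cases in five: the margin to keep. This reaction's own sum, 15.3 kcal/mol, misses the computed 14.2 kcal/mol by 1.1 kcal/mol: inside the margin; the margin is the longer of that range's two sides from the median, so a reaction beyond the end nearer the median can still lie inside it.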